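`Fc1ccc([C:1]#[N+:9][O-:7])cc1.C[C:5](C)=[CH2:2]`

The bonds change within a ring of five atoms at the transition state, made up of the three atoms C1, N9 and O7 of one molecule and the two atoms C2 and C5 of the other. The first molecule is `Fc1ccc([C:1]#[N+:9][O-:7])cc1`, in which C1 carries the fluorophenyl ring and is triply bonded to N9, while N9 holds a formal positive charge and O7 a formal negative one. The second is `C[C:5](C)=[CH2:2]`, whose double bond joins a methylene end, C2, to a carbon with two methyl groups, C5. The two ends of the alkene are different, and so are the two ends of the three-atom unit, so the ring can close in two orientations.

In the substituted carbon at oxygen path, `Fc1ccc([C:1]#[N+:9][O-:7])cc1.C[C:5](C)=[CH2:2]>>C[C:5]1(C)[O:7][N:9]=[C:1](c2ccc(F)cc2)[CH2:2]1`, the new bonds are C1-C2 and O7-C5, and the product `CC1(C)CC(c2ccc(F)cc2)=NO1` has the dimethyl carbon next to the ring oxygen. In the substituted carbon at carbon path, `Fc1ccc([C:1]#[N+:9][O-:7])cc1.C[C:5](C)=[CH2:2]>>C[C:5]1(C)[C:1](c2ccc(F)cc2)=[N:9][O:7][CH2:2]1`, the new bonds are C1-C5 and O7-C2, and the product `C[C:5]1(C)[CH2:2][O:7][N:9]=[C:1]1c1ccc(F)cc1` has the dimethyl carbon next to the carbon that bears the aryl group. In either orientation C1-N9 drops to a double bond, and the alkene bond between C2 and C5 drops to a single bond. Three questions are open. How long are the two forming bonds at each saddle point? How far has each come? How high is each barrier from the common starting point?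

The substituted carbon at oxygen path is taken up at its saddle point, where the optimised structure has lengths of 2.23 Å for C1-C2 and 2.43 Å for O7-C5 at the transition state of the substituted carbon at oxygen path. For what follows, bond orders are Wiberg bond orders in the IAO basis, at B3LYP-D3(BJ)/def2-SVP. On that scale C1-C2 stands at 29% of its change in bond order at the transition state of the substituted carbon at oxygen path, and O7-C5 stands at 19% of its change in bond order.

The saddle point of the other orientation shows lengths of 2.23 Å for C1-C5 and 2.22 Å for O7-C2 at the transition state of the substituted carbon at carbon path. There C1-C5 stands at 30% of its change in bond order, and O7-C2 stands at 29% of its change in bond order. As to the position of these structures along the way from reactants to product, the transition state is early in both paths.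

Energies come next, and their convention is stated once: the level is ωB97M-V/def2-TZVP//B3LYP-D3(BJ)/def2-SVP in the gas phase and the energies are given in electronic energy, unless something else is named; a barrier is counted from the separated molecules. Both barriers are counted from the same pair of molecules, which allows them to be set side by side directly. According to the calculation, going from the substituted carbon at carbon path to the substituted carbon at oxygen path lowers the barrier in electronic energy above the separated molecules at ωB97M-V/def2-TZVP//B3LYP-D3(BJ)/def2-SVP in the gas phase by 4.1 kcal/mol, from 17.2 kcal/mol to 13.1 kcal/mol. On the verdict, the substituted carbon at oxygen path is favoured over the substituted carbon at carbon path, of the paths computed.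

What do the two products look like in energy? For the two ring compounds, the reaction energy in electronic energy between the separate, relaxed molecules of the two sides at ωB97M-V/def2-TZVP//B3LYP-D3(BJ)/def2-SVP in the gas phase on the substituted carbon at carbon path, -46.0 kcal/mol, is higher than that on the substituted carbon at oxygen path, -52.7 kcal/mol.

One further question concerns the level at which the geometries themselves were optimised. How do the two barriers stand there? In that description, the barrier in electronic energy above the separated molecules at B3LYP-D3(BJ)/def2-SVP in the gas phase on the substituted carbon at carbon path, 13.2 kcal/mol, is higher than that on the substituted carbon at oxygen path, 8.2 kcal/mol.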